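Which bonds change in `COC(=O)[C:4]1=[C:7](C2OCCO2)[CH2:9][S:6](=O)(=O)[CH2:1]1>>COC(=O)[C:4]([C:7](C1OCCO1)=[CH2:9])=[CH2:1].O=[S:6]=O`, in what sequence, and how high is the barrier?

The ester group sits on C4 and the acetal group sits on C7, and these two carbons share the ring double bond. C1 is a methylene carbon bonded to C4, and C9 is a methylene carbon bonded to C7. Both methylene carbons are bonded to S6, which carries two doubly bonded oxygen atoms. The ring of the reactant has five members.

As drawn, from left to right, this step is a cheletropic loss of sulfur dioxide from a 3-sulfolene to a diene.

C9-S6 and C1-S6 break. C7-C4 drops to a single bond, and C9-C7 and C4-C1 each rise to a double bond.

From these structures one would expect a single transition state and a path in one stage, with no intermediate. The forecaster expected a barrier governed by two strong carbon-sulfur bonds that would have to stretch before any diene conjugation could develop. The forecaster argued that the ester group could delocalize partial charge or radical character on the C1-C4-C7 fragment once C1-S6 began to lengthen, which is mistaken: that character lies on the ends of this allyl unit, C1 and C7, while the ester sits on its middle carbon. On that premise, C9 should have no such help from the acetal carbon on the adjacent C7. C1-S6 should therefore change before C9-S6. The forecaster judged that the bonds would be stretched considerably at the transition state while the product geometry would still be unreached. That transition state should lie central on the path.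

Now the calculation. Barriers are counted from the minimum at the reactant end of the path; unless something else is named they are given in electronic energy, in the gas phase, at B3LYP-D3(BJ)/def2-SVP. Bond orders are Wiberg bond orders in the IAO basis and charges are IAO charges.

C9-S6 and C1-S6 are the bonds to read. 1% into the stretch of the path in which the bonds change, the electronic energy at B3LYP-D3(BJ)/def2-SVP in the gas phase stands at 3.2 kcal/mol above the minimum at the reactant end of the path; C9-S6 is 1.88 Å long (bond order 0.70), C1-S6 is 1.91 Å long (0.69).

Where does the transition state lie? The transition state lies at 41% of the stretch of the path in which the bonds change. As for its position, the blind forecast that the transition state would be central holds: judged by how far the bond changes have come, the transition state is central.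

The calculation gives a barrier of 17.7 kcal/mol in electronic energy above the minimum at the reactant end of the path at B3LYP-D3(BJ)/def2-SVP in the gas phase. Beside it stands a barrier of 32.4 kcal/mol in electronic energy above the minimum at the reactant end of the path at ωB97M-V/def2-TZVP//B3LYP-D3(BJ)/def2-SVP in the gas phase. The blind forecast of 32.0 kcal/mol for the barrier in electronic energy above the minimum at the reactant end of the path at B3LYP-D3(BJ)/def2-SVP in the gas phase came out 14.3 kcal/mol too high.

Do C1-S6 and C9-S6 change together or one after the other? C1-S6 reaches half of its change at 36% of the stretch of the path in which the bonds change, and C9-S6 reaches half of its change at 40% of that stretch. The blind forecast that C1-S6 would change before C9-S6 along the path stays open: the calculation does not settle it.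

Now the shape of the path. The forecast that the path would run in one stage holds: along the path the bonds change in one stage.

At the transition state the lengths of C9-S6 and C1-S6 are the ones to read. 41% into the stretch of the path in which the bonds change, the electronic energy at B3LYP-D3(BJ)/def2-SVP in the gas phase stands at 17.7 kcal/mol above the minimum at the reactant end of the path; C9-S6 is 2.28 Å long (bond order 0.36), C1-S6 is 2.38 Å long (0.31).

The point at 41% of that stretch is not the path's end: its energy stands 18.7 kcal/mol above the minimum at the product end of the path. The step has a reaction energy in electronic energy between the minima at the two ends of the path at B3LYP-D3(BJ)/def2-SVP in the gas phase that comes to -1.0 kcal/mol. A basis as small as def2-SVP describes oxidised sulfur poorly. With the geometries unchanged, a better level, ωB97M-V/def2-TZVP, gives this step a reaction energy of +11.0 kcal/mol. In electronic energy the step is therefore uphill, not downhill.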